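`CC(=O)[C:9]#[N+:2][O-:4].CO[C:7](C)=[CH2:8]`

Two bonds to make, C9-C8 and O4-C7, and here is the drawing to read them from: `CC(=O)[C:9]#[N+:2][O-:4].CO[C:7](C)=[CH2:8]>>CO[C@:7]1(C)[O:4][N:2]=[C:9](C(C)=O)[CH2:8]1`.

Take the nitrile oxide `CC(=O)[C:9]#[N+:2][O-:4]` on its own. C9 is the carbon of a carbon-nitrogen triple bond, N2 carries the formal plus and O4 the formal minus. That gives a three-atom chain C9, N2, O4 whose two ends are the atoms that pick up new partners. C9 also bears an acetyl group, a carbonyl with a methyl on it, and none of the acetyl atoms appears among those whose bonds change.

Now the alkene `[CH2:8]=[C:7](C)OC`. C8 is the methylene end, with two hydrogens and nothing else besides C7. C7 is the inner alkene carbon and has no hydrogen: it bears a methyl group and a methoxy group.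

Pairing up the ends: C9 takes C8, and O4 takes C7. Nothing leaves, so every atom of both partners ends up in `CO[C@@:7]1(C)[CH2:8][C:9](C(C)=O)=[N:2][O:4]1`. To balance the bookkeeping, C9-N2 drops to a double bond and C8-C7 drops to a single bond. The link from N2 to O4 is drawn single on both sides of the arrow. The product holds a ring of five atoms, running O4, N2, C9, C8, C7 and back to O4, and it is drawn with no formal charges. C9 keeps its acetyl group and is now a ring carbon. C8 is a ring methylene between C9 and C7. C7 now has four different groups on it: O4, C8, the methyl and the methoxy. It is a stereocentre, and the drawing shows one configuration.

At the saddle point the reacting atoms C9, N2, O4, C7 and C8 form a ring of five atoms. How high is that saddle point?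

No structure was relaxed in a solvent: each number there rests on single points at the gas-phase geometries and is set against the gas phase; energies are electronic, at B3LYP-D3(BJ)/def2-SVP, the barrier counted from the complex of the two partners; 0.5 kcal/mol or less counts as about the same. For this cycloaddition the calculation gives a barrier of 8.4 kcal/mol in the gas phase. For acetonitrile, the conductor-like model lowers the barrier by 0.3 kcal/mol; SMD lowers it by 0.2 kcal/mol: both count as about the same as in the gas phase. For toluene, the conductor-like model lowers the barrier by 0.2 kcal/mol; SMD leaves it unchanged to the tenth of a kcal/mol: both count as about the same as in the gas phase. In the conductor-like model the barrier comes out about the same in acetonitrile and in toluene: 0.1 kcal/mol apart. Charges are IAO charges. The labelled atoms are C9, N2 and O4 of the nitrile oxide and C7 and C8 of the alkene; at them C9-C8 and O4-C7 form, C9-N2 drops to a double bond and C8-C7 drops to a single bond. At the transition state the labelled atoms bear 0.13 e less charge, signs aside, than at the reactant end of the path. Take 100 steps computed alike whose labelled atoms bear over 0.10 e less charge, signs aside, at the transition state: acetonitrile in the conductor-like model lowers the barrier in 31 of them, leaves it about the same in 36 and raises it in 33; this step is among the 36 with about the same barrier; in SMD acetonitrile leaves this step's barrier about the same.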